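Start with the drawings. Both starting materials are four-membered rings with one oxygen atom and one ring double bond. The labelled structures are `C[Si](C)(C)C[C:8]1=[CH:9][C@H:6](C)[O:1]1` for the (trimethylsilyl)methyl member and `CC[C:8]1=[CH:9][C@H:6](C)[O:1]1` for the ethyl member. O1 is joined to C6 and C8, C8 is double-bonded to C9, and C9 is joined to C6. C6 carries a methyl group in both members. The one change sits on C8, itself a reacting atom: a (trimethylsilyl)methyl group in one member, an ethyl group in the other. Both groups reach C8 through a methylene. What differs is what stands on that methylene: a trimethylsilyl group or a methyl group. In the reaction O1-C6 breaks, O1-C8 rises to a double bond, C9-C6 rises to a double bond and C8-C9 drops to a single bond. The ring opens to a chain with a carbonyl at C8.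

The forecaster reasoned that C8 would take on positive character in the transition state. It reasoned that the carbon-silicon bond on the methylene would feed electrons into that centre. The ethyl group was thought to offer only weaker donation of the same kind. The forecaster expected this help to count for less in the reactant, and it expected a lower barrier for the (trimethylsilyl)methyl member.

Unless something else is named, an energy here is an electronic energy at ωB97M-V/def2-TZVP on geometries from B3LYP-D3(BJ)/def2-SVP in the gas phase, and a barrier is counted from the reactant at its lowest located minimum. The blind forecast that the (trimethylsilyl)methyl member would have the lower barrier holds: the barrier in electronic energy above the reactant at its lowest located minimum at ωB97M-V/def2-TZVP//B3LYP-D3(BJ)/def2-SVP in the gas phase for the (trimethylsilyl)methyl member, 25.0 kcal/mol, is lower than that for the ethyl member, 26.3 kcal/mol. As to the size of the gap, the blind forecast of 1.5 kcal/mol for the gap by which the (trimethylsilyl)methyl member would lie below the other, both barriers taken in electronic energy above the reactant at its lowest located minimum at ωB97M-V/def2-TZVP//B3LYP-D3(BJ)/def2-SVP in the gas phase, came out 0.2 kcal/mol too large, which counts as a hit. Put as one figure, the barrier in electronic energy above the reactant at its lowest located minimum at ωB97M-V/def2-TZVP//B3LYP-D3(BJ)/def2-SVP in the gas phase of the ethyl member lies 1.3 kcal/mol above that of the (trimethylsilyl)methyl member.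

Now the transition states. How far has the breaking bond O1-C6 come in each member, and what do the atoms at its two ends carry? Bond orders are Wiberg bond orders in the IAO basis and charges are IAO charges, at B3LYP-D3(BJ)/def2-SVP. The two members are about the same in the share of its change in bond order that O1-C6 has made, the charge on O1 and the charge on C6, all at the transition state. Read along the path from ring to open chain, the transition state is central in both members.

Each path ends at an open-chain ketone, `C/C=C/C(=O)C[Si](C)(C)C` for the silicon-bearing member and `C/C=C/C(=O)CC` for the ethyl member. The reaction energy in electronic energy between the separate, relaxed molecules of the two sides at ωB97M-V/def2-TZVP//B3LYP-D3(BJ)/def2-SVP in the gas phase for the (trimethylsilyl)methyl member, -24.9 kcal/mol, and that for the ethyl member, -24.4 kcal/mol, are about the same.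

One further pair of barriers remains, taken on the method that supplied the geometries. The barrier in electronic energy above the reactant at its lowest located minimum at B3LYP-D3(BJ)/def2-SVP in the gas phase for the ethyl member, 23.6 kcal/mol, is higher than that for the (trimethylsilyl)methyl member, 22.3 kcal/mol.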